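The bonds to be made and broken stand in the labels of `C[C:9](C)([NH:7][NH:1]N)[CH3:2]>>C[C-:9](C)/[NH+:7]=[N:1]\N.[CH4:2]`: C2-H1 forms, C9-C2 and N1-H1 break. This step is classed by the bonds that change in it: a carbon-hydrogen bond forms, a carbon-carbon bond breaks, a hydrogen-nitrogen bond breaks and a nitrogen-nitrogen single bond becomes a double bond; the other members are steps that start from one molecule, taken from a public data set and computed anew, that share this pattern. The sorting looks at the changing bonds and at which of them share an atom, at nothing beyond in the molecule; the members hold up to 10 non-hydrogen atoms.

The reactant `C[C:9](C)([CH3:2])[NH:7][NH:1]N` is a single uncharged molecule with no ring, an open chain of three nitrogen atoms capped by a tert-butyl group. Its quaternary carbon is C9, which bears three methyl groups and N7. C2 is the carbon of one of these methyl groups and bears three hydrogens. N7 bears one hydrogen and is bonded to C9 and N1. N1, the middle nitrogen of the chain, bears H1 and a terminal amino group, whose nitrogen has no label. In the drawn reactant, C2 and H1 are separated by C9, N7 and N1: the chain of bonds between them passes through those three atoms. Two molecules come out of the one. One is methane, `[CH4:2]`, in which C2 bears the former H1 beside its three original hydrogens. The other is `C[C-:9](C)/[NH+:7]=[N:1]\N`, whose new features are the double bond between its two labelled nitrogen atoms and a pair of formal charges: C9 now bears two methyl groups and a negative charge, N7 a positive charge and its one hydrogen, and N1 the amino group and no hydrogen.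

In this class one molecule passes through the saddle point; level, geometries and harmonic frequencies: B3LYP-D3(BJ)/def2-SVP; an ideal gas, 298.15 K, 1 atm; barriers count from the minimum at the reactant end of the path. To the electronic barrier are added the changes in zero-point energy and thermal enthalpy and the entropy term, which is minus the temperature times the change in entropy. The electronic barrier of this step, 62.9 kcal/mol, becomes 57.4 kcal/mol in free energy: the correction amounts to -5.5 kcal/mol. By itself the entropy term is -0.7 kcal/mol: on one molecule's way to the saddle point, translation and nearly all rotation stay as they were. Four in five of 51 counted steps of the class show a correction from -6.5 kcal/mol to -4.6 kcal/mol, median -5.5 kcal/mol; this step's correction lies inside that range. Taking 5.5 kcal/mol off the electronic barrier of each of these steps gave the one in free energy to within 1.0 kcal/mol in at least four cases in five: the margin to keep. For this step the median correction gives 57.4 kcal/mol, the computed barrier 57.4 kcal/mol: a gap of 0.0 kcal/mol, inside the margin. This step's electronic barrier is better taken from ωB97M-V/def2-TZVP, which on the same geometries gives 71.0 kcal/mol.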